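As drawn in `C[S@H+:8][Si-:6](C1CCC1)C1CCC1>>C[S:8][SiH:6](C1CCC1)C1CCC1`, two cyclobutyl groups sit on the silicon atom Si6, and a methyl group and the hydrogen H8 sit on the sulfur atom S8. As drawn, from left to right, this step is a shift of a hydrogen from sulfur to silicon in the Lewis adduct of a silylene with a single thiol molecule, the second half of the insertion into the S-H bond, computed in the gas phase. The reactant `C[SH+:8][Si-:6](C1CCC1)C1CCC1` bears two formal charges: S8 is positive and Si6 is negative. In this species S8 has three bonded partners, namely the methyl carbon, H8 and Si6. Si6 has three as well, namely S8 and one ring carbon from each cyclobutyl group, and it carries no hydrogen. Each of these groups is a four-membered ring of carbon atoms, attached through one ring carbon. The product `C[S:8][SiH:6](C1CCC1)C1CCC1` is a neutral molecule with no formal charge on any atom. In it S8 has two bonded partners, the methyl carbon and Si6, while Si6 has four: S8, the former H8 and the two ring carbons. One bond is new on the product side, Si6-H8, and one bond of the reactant is gone, S8-H8. By reaction energy is meant the difference between the reactant and the product, each at its lowest located minimum; both levels are run on one set of geometries, from B3LYP-D3(BJ)/def2-SVP; the comparison is of electronic energies in the gas phase. The reaction energy of this step is -51.3 kcal/mol at B3LYP-D3(BJ)/def2-SVP, -53.5 kcal/mol at ωB97M-V/def2-TZVP, a shift of -2.2 kcal/mol. Among the 141 steps counted for this class, shifts run from -2.5 kcal/mol to -0.9 kcal/mol in eight cases of ten, with a median of -1.7 kcal/mol; this step is among those counted and lies inside that span. For a further step of this class, take 1.7 kcal/mol off its reaction energy at B3LYP-D3(BJ)/def2-SVP to estimate the one at ωB97M-V/def2-TZVP; 0.8 kcal/mol is the margin, as far as that span reaches from the median; such a margin covers the move from one level to the other and says nothing of the error left at the second. On this step: -51.3 kcal/mol less 1.7 kcal/mol gives -53.0 kcal/mol, where ωB97M-V/def2-TZVP gives -53.5 kcal/mol, 0.5 kcal/mol away, inside the margin; without the median shift the two values lie 2.2 kcal/mol apart.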